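As drawn in `CC(C)(C)[N:6]=[N+:1]=[N-:8].C[C:4](CO)=[CH2:7]>>CC(C)(C)[N:6]1[N:1]=[N:8][C@:4](C)(CO)[CH2:7]1`, the tert-butyl group sits on N6, N1 stands in the middle of the azide, and N8 is its open end, carrying no substituent. On the alkene, C4 carries a methyl group and a hydroxymethyl group, while C7 is a methylene end. The new bond N6-C7 joins the substituted nitrogen to the methylene end, and the new bond N8-C4 joins the open end of the azide to the substituted carbon, so a five-membered ring closes. In that ring, N6-N1 drops to a single bond, and C7-C4 drops to a single bond. As drawn, from left to right, this step is a 1,3-dipolar cycloaddition of an azide to an alkene.

How high is the barrier of this step, and what does the figure depend on? From which starting point is it counted, at which level of theory, and in which medium? One convention comes before any number. The level is ωB97M-V/def2-TZVP//B3LYP-D3(BJ)/def2-SVP in the gas phase, the energies are given in electronic energy and a barrier is counted from the separated molecules, unless something else is named. The step has a barrier of 19.7 kcal/mol in electronic energy above the separated molecules at ωB97M-V/def2-TZVP//B3LYP-D3(BJ)/def2-SVP in the gas phase.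

From where is that climb counted? The two partners also form a complex, which offers a starting point of its own. The same saddle point stands at a barrier of 24.9 kcal/mol in electronic energy above the complex of the two partners at ωB97M-V/def2-TZVP//B3LYP-D3(BJ)/def2-SVP in the gas phase.

How far apart do the two zeros lie on the level of the geometry? Counted from the complex of the two partners the barrier in electronic energy at B3LYP-D3(BJ)/def2-SVP in the gas phase is 7.9 kcal/mol higher than counted from the separated molecules. The depth of the complex is no sharp number here: in a double-zeta basis close partners borrow each other's basis functions, and that lowers both the complex and the transition state by a few kcal/mol against the separated molecules.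

The next question concerns the level of theory. Level after level on the same structures (the saddle point and the minima on both sides, from B3LYP-D3(BJ)/def2-SVP), the barrier in electronic energy above the separated molecules in the gas phase reads 12.4 kcal/mol at B3LYP-D3(BJ)/def2-SVP, 12.4 kcal/mol at PBE0-D3(BJ)/def2-SVP, 16.7 kcal/mol at ωB97X-D/def2-SVP, 21.7 kcal/mol at ωB97X-D/def2-TZVP and 19.7 kcal/mol at ωB97M-V/def2-TZVP. Each of these levels can then be set against the level of the geometry. For the first comparison, from B3LYP-D3(BJ)/def2-SVP to PBE0-D3(BJ)/def2-SVP//B3LYP-D3(BJ)/def2-SVP the barrier, counted from the separated molecules, moves by 0.0 kcal/mol: the two values count as about the same; both barriers are in electronic energy in the gas phase. For the next, with B3LYP-D3(BJ)/def2-SVP as the reference, ωB97X-D/def2-SVP//B3LYP-D3(BJ)/def2-SVP gives a barrier, counted from the separated molecules, that is 4.3 kcal/mol higher, in electronic energy in the gas phase. In the last comparison of this kind, with B3LYP-D3(BJ)/def2-SVP as the reference, ωB97X-D/def2-TZVP//B3LYP-D3(BJ)/def2-SVP gives a barrier, counted from the separated molecules, that is 9.3 kcal/mol higher, in electronic energy in the gas phase.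

What does a continuum medium change? At B3LYP-D3(BJ)/def2-SVP, in electronic energy, a conductor-like polarizable continuum model of acetonitrile in place of the gas phase raises the barrier, counted from the separated molecules, by 2.5 kcal/mol, and at B3LYP-D3(BJ)/def2-SVP, in electronic energy, the SMD (solvation model based on density) continuum model of acetonitrile in place of the gas phase raises the barrier, counted from the separated molecules, by 1.3 kcal/mol. At B3LYP-D3(BJ)/def2-SVP, in electronic energy, a conductor-like polarizable continuum model of toluene in place of the gas phase raises the barrier, counted from the separated molecules, by 1.5 kcal/mol, and at B3LYP-D3(BJ)/def2-SVP, in electronic energy, the SMD (solvation model based on density) continuum model of toluene in place of the gas phase moves the barrier, counted from the separated molecules, by 0.1 kcal/mol: the two values count as about the same.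

The step leads to the ring `CC(C)(C)N1C[C@@](C)(CO)N=N1`. The path ends with a reaction energy of -21.8 kcal/mol in electronic energy between the minima at the two ends of the path at B3LYP-D3(BJ)/def2-SVP in the gas phase. The step carries a reaction energy of -27.0 kcal/mol in electronic energy between the minima at the two ends of the path at ωB97M-V/def2-TZVP//B3LYP-D3(BJ)/def2-SVP in the gas phase.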